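`Cl[C:6]1=[CH:1][CH:7]=[CH:4]C1.O=C/[CH:8]=[CH:9]/Cl>>O=C[C@@H:8]1[C@H:4]2C[C@:6](Cl)([CH:1]=[CH:7]2)[C@H:9]1Cl`

`CO[C:6]1=[CH:1][CH:7]=[CH:4]C1.O=C/[CH:8]=[CH:9]/Cl>>CO[C@@:6]12C[C@@H:4]([CH:7]=[CH:1]1)[C@@H:8](C=O)[C@@H:9]2Cl`

The pair shown is made of two reactions of a single class: from left to right as drawn, a Diels-Alder reaction each time.

The one change between the two structures is the group on C6: a chlorine atom in the chloro member, a methoxy group in the methoxy member. On the left-hand side of each reaction stand two molecules. One is a five-membered carbon ring of C6, C1, C7, C4 and a methylene carbon, with double bonds C6-C1 and C7-C4. The other is an open-chain aldehyde with a double bond C8-C9, its formyl group on C8 and a chlorine atom on C9. On the right-hand side of each reaction stands one bicyclic molecule. It has two bonds that the left-hand side lacks, C6-C9 and C4-C8, and these close a six-membered ring of C6, C1, C7, C4, C8 and C9, bridged by the methylene carbon between C4 and C6. C1-C7 rises to a double bond. C6-C1, C7-C4 and C9-C8 each drop to a single bond, so the three double bonds of the left-hand side are gone. The changed group sits directly on C6, an atom of the new bond C6-C9: on the left-hand side on a doubly bonded ring carbon, on the right-hand side on a bridgehead carbon bonded to C9, C1 and the methylene carbon.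

Either member's reaction energy is a difference between the separate, relaxed molecules of the two sides: right-hand side less left-hand side; structures are not part of the comparison: reactants and products are those optimised at B3LYP-D3(BJ)/def2-SVP for both levels; gas phase and electronic energy are common to the four reaction energies; two reaction energies within 1.0 kcal/mol of each other are too close to call; otherwise the more negative one is named as the lower.

The chloro member's reaction energy at B3LYP-D3(BJ)/def2-SVP amounts to -26.3 kcal/mol, the methoxy member's to -22.8 kcal/mol: the chloro member is lower in reaction energy by 3.5 kcal/mol.

At B3LYP-D3(BJ)/def2-TZVP the chloro member shows a reaction energy of -18.6 kcal/mol, the methoxy member one of -15.3 kcal/mol: a difference of 3.3 kcal/mol, and the chloro member lies lower.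

On paper, the methoxy member's reaction forwards and the chloro member's backwards add up to an exchange, whose energy is the methoxy member's reaction energy less the chloro member's.

The chloro member's reaction energy shifts by +7.7 kcal/mol between B3LYP-D3(BJ)/def2-SVP and B3LYP-D3(BJ)/def2-TZVP; the methoxy member's shifts by +7.5 kcal/mol: the difference goes from +3.5 kcal/mol to +3.3 kcal/mol, a change of 0.2 kcal/mol.

In this class, where 3,580 pairs of 3,825 reactions are counted, this change of level shifts a reaction energy by 7.7 kcal/mol and the difference within a pair by 0.4 kcal/mol, median sizes; in eight pairs out of ten the difference changes by at most 0.9 kcal/mol; of 2,304 pairs with a lower member at B3LYP-D3(BJ)/def2-SVP, that member is still the lower at B3LYP-D3(BJ)/def2-TZVP in 2,049, the other one in 27, and the call is too close in 228; this pair is part of that count.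

If a further pair from the class is to be judged, estimate the difference at B3LYP-D3(BJ)/def2-TZVP by the one at B3LYP-D3(BJ)/def2-SVP; eight times out of ten the two lie within 0.9 kcal/mol; the lower member stays the lower in 2,049 of 2,304 pairs that can be ranked; for a single reaction energy the median shift is 7.7 kcal/mol, two times the difference's 0.4 kcal/mol or more; whether either level is right in itself, these counts do not say.

This pair's own difference changes by 0.2 kcal/mol between the two settings, within the rule's 0.9 kcal/mol; at B3LYP-D3(BJ)/def2-SVP as at B3LYP-D3(BJ)/def2-TZVP, the lower reaction energy belongs to the chloro member.

How often such an estimate holds was counted on some computed cases of the class; for further cases it may hold less often.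

The reaction energies are better taken from ωB97M-V/def2-TZVP, which on the same geometries gives -29.7 kcal/mol for the chloro member and -26.4 kcal/mol for the methoxy member.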